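`[Pd+:5]<-1<-2(<-[CH2:3]=[CH2:6]1)(<-[P:1](C)(C)CCC[P:4]2(C)C)[c:2]1c(cc(cc1)/C=C(/C(=O)c1[nH]ccc1)C#N)Cl`

You asked what happens to the organic partner here, so let us start with it: it is a chlorinated aryl group, held on Pd5 through C2. Its benzene ring carries the chlorine on the carbon next to C2. Further round, the ring bears an alkene side chain with a nitrile and a ketone, and the ketone is joined to a pyrrole ring. Here is the whole step.

`[Pd+:5]<-1<-2(<-[CH2:3]=[CH2:6]1)(<-[P:1](C)(C)CCC[P:4]2(C)C)[c:2]1c(cc(cc1)/C=C(/C(=O)c1[nH]ccc1)C#N)Cl>>[Pd+:5]<-1<-2(<-[P:4](CCC[P:1]1(C)C)(C)C)[CH2:3][CH2:6][c:2]12ccc(cc1Cl)/C=C(/C(c1[nH]ccc1)=O)C#N`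

The neural network potential OrbMol v2 yielded the energies and geometries. Begin with what sits on the metal. In the starting complex Pd5 carries bis(dimethylphosphino)propane. Beside that ligand sit C2 and the ethene unit C3-C6, held side-on. The step is the shift of an aryl carbon from cationic palladium to a bound alkene. Now look for the atoms that move. In the drawing C2-C6 forms while Pd5-C6 breaks, Pd5-C2 loosens and C3-C6 drops from a double to a single bond. In the end drawing a chain Pd5-C3-C6-C2 links the metal to the ring, while the nitrile, the ketone and the pyrrole keep the same bonds throughout.

The drawing leaves some questions open. Which atoms lie across the metal from each other? On Pd5, C2 lies opposite P1 at the start and C3 opposite P4 at the end, and no rearranged form was examined. Where does the alkene lie before the step begins? The alkene starts in the plane of the other ligands, so no turn from an upright form is in the barrier. What becomes of C2 once C6 has joined it? At the end C2 still fills a site on Pd5, and the drawing gives this looser hold as an arrow. Is the cation alone in the model? The system is a cation with one charge, treated without a counterion.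

Now let us follow the shape, beginning with the new bond. How far does C6 travel to reach C2? At the outset C2-C6 is 2.64 Å, at the top 2.01 Å, at the finish 1.52 Å. What does the metal do with C2 on the way? At the outset Pd5-C2 is 2.05 Å, at the top 2.14 Å. And how does C6 part from the metal? At the top Pd5-C6 stands at 2.33 Å; it is 2.35 Å at the outset and 2.73 Å at the finish. Turn next to the ethene unit. C3-C6 is 1.36 Å at the outset, 1.42 Å at the top and 1.52 Å at the finish. What about the tie from C3 to the metal? At the top Pd5-C3 is 2.11 Å, at the finish 2.06 Å. Do the phosphorus atoms take part? At the outset Pd5-P1 is 2.37 Å, at the top 2.28 Å, at the finish 2.23 Å. Pd5-P4 is 2.29 Å at the outset, 2.32 Å at the top and 2.38 Å at the finish.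

OrbMol v2 was fitted to ωB97M-V/def2-TZVPD, and a small network trained at that level on similar steps corrected its electronic energies. Now for the energies of the step. Counting starts at the starting form, in gas-phase electronic energy. The step needs an activation barrier of 8.0 kcal/mol. The barrier is that of a single initial conformer. The step ends 13.0 kcal/mol below its start, which leaves 21.0 kcal/mol for the reverse step. The other steps of the cycle were not computed.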